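For the step `C[N:2]1C[C@@H:1]1C>>C[NH+:2]1C[C-:1]1C`, what barrier does each of two calculations give, where does this step stand among its class, and what carries over to a next step of that class? A methyl group sits on each reacting atom, N2 and C1, and H1 is the hydrogen on C1. The steps classed with this one are steps that start from one molecule, taken from two public data sets and computed anew; they share one pattern of bonds with it: a hydrogen-nitrogen bond forms and a carbon-hydrogen bond breaks. Membership goes by the changing bonds and by which of them share an atom, not by what else the molecule bears; the largest member has 9 non-hydrogen atoms. The reactant is an aziridine, a three-membered ring of one nitrogen and two carbons. N2 is the ring nitrogen: it is bonded to C1, to the ring methylene carbon and to its methyl group, and it carries no hydrogen. C1 is the ring carbon with the methyl group; beside that group and its two ring bonds it holds H1, and it is the stereocentre marked in the drawing. The hydrogen changes partner between two neighbouring ring atoms: C1-H1 breaks and N2-H1 forms. In the product N2 bears the former H1 and a formal positive charge. C1 bears a formal negative charge, and its drawing carries no stereo mark. The two charges stand on adjacent ring atoms, and the molecule is neutral overall. Barriers from the minimum at the reactant end of the path, in electronic energy, in the gas phase, on geometries optimised at B3LYP-D3(BJ)/def2-SVP. At B3LYP-D3(BJ)/def2-SVP this step's barrier is 77.4 kcal/mol, at ωB97M-V/def2-TZVP 75.5 kcal/mol: a move by -1.9 kcal/mol. Among the 223 steps of its class computed alike the median move is -0.8 kcal/mol; between -2.2 kcal/mol and +1.9 kcal/mol lie eight of ten: this step lies inside that span. The class's median move, -0.8 kcal/mol, is smaller than the allowance, so it is the allowance that counts; what carries over to a next step computed alike is the barrier at B3LYP-D3(BJ)/def2-SVP plus the class's median, with an allowance of 2.7 kcal/mol, as an estimate of the barrier at ωB97M-V/def2-TZVP: eight of ten or more of the counted steps lay inside. With nothing added this step's barriers at B3LYP-D3(BJ)/def2-SVP and at ωB97M-V/def2-TZVP lie 1.9 kcal/mol apart; with the median added the sum reads 76.6 kcal/mol and misses by 1.1 kcal/mol: within the allowance. This step is one of the 223 steps counted.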